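`[RhH:5]<-1(<-[C-:3]#[O+])(<-[C-]#[O+])(<-[CH2:2]=[CH:4]1[C@]1(COC(=O)[C@@]12C(C=C(c1ccccc1)O2)=O)C)<-[P](c1ccccc1)(C)C>>[Rh:5](<-[C-:3]#[O+])(<-[C-]#[O+])(<-[P](c1ccccc1)(C)C)[C@H:4]([C@]1(COC([C@@]21OC(=CC2=O)c1ccccc1)=O)C)[CH3:2]` Start at the phenyl ring, which sits on a carbon of an unsaturated oxygen ring; that ring shares one spiro carbon with a lactone ring. Next door on the lactone stands a quaternary ring carbon carrying a methyl group, and from it the path runs to C4, whose alkene partner C2 is the terminal carbon. Both alkene carbons lean on Rh5, which also carries H5. In the starting complex Rh5 bears dimethylphenylphosphine and two carbon monoxide ligands. You asked what this rhodium hydride does next and what that costs. The drawing shows an insertion of an alkene into a rhodium-hydrogen bond that gives the branched alkyl. As drawn, C2-H5 forms, and Rh5-H5 and Rh5-C2 break. OrbMol v2 (a neural network potential) produced energies and geometries.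

The forecaster saw a note on the starting form, the drawing and the kind of step, and no number. It pictured a saturated rhodium hydride with H5 roughly axial and the alkene in the equatorial plane, where back-donation was strongest, and it reasoned that the alkene had to turn about its bond to the metal, with the lost back-donation paid inside the barrier. It then saw that sending hydrogen to the unsubstituted end C2 would leave rhodium on C4 beside the quaternary carbon, and that the turning alkene would push this bulky group toward the phosphine and a carbonyl as C4 pyramidalised. Adding rotation and crowding to an ordinary insertion cost, it judged the barrier moderate. It took the product to be an unsaturated secondary alkyl that lost the alkene's bonding and gained only a hindered metal-carbon bond, with at best weak agostic help or a contact from a nearby oxygen, and as the new carbon-hydrogen bond repaid this only in part, it called the step uphill. An uphill step argued for a late saddle, yet it thought the tight geometry of such migrations would keep H5 near Rh5, stretched only a little, with C2-H5 already short though far from a finished bond.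

Now the calculation, beginning with the geometry. At the start the alkene lies across the line from Rh5 to H5, so its turn is part of the climb. Follow the hydrogen first. Rh5-H5 is 1.57 Å in the first minimum and 1.62 Å at the saddle; on Rh5-H5 at the transition state the forecaster gave 1.64 Å, which is 0.02 Å too long. C2-H5 runs from 1.62 Å at the saddle to 1.09 Å in the second minimum; for C2-H5 at the transition state the guess was 1.68 Å, 0.06 Å too long. Turn next to the carbons around the metal. At the saddle point Rh5-C2 reads 2.23 Å, and at the saddle point Rh5-C4 comes to 2.12 Å. In the first minimum C4-C2 is 1.39 Å, at the saddle point 1.44 Å, in the second minimum 1.53 Å. The angle C4-Rh5-H5 measures 77° in the transition state, and the angle Rh5-H5-C2 is 87° in the transition structure. On the carbonyl side, Rh5-C3 runs from 1.93 Å through 1.90 Å at the saddle point to 1.90 Å.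

How tall is the climb, then? OrbMol v2 approximates ωB97M-V/def2-TZVPD; a small network taught at this level on similar steps corrected the electronic energies. The electronic energies include no zero-point energy, and a hydrogen moves in this step. Barriers start from the starting minimum, in gas-phase electronic energy. The step faces a 16.5 kcal/mol barrier. A single starting conformer lies behind the barrier. The guess for the barrier, 14.0 kcal/mol, proved 2.5 kcal/mol too low. The end lies 4.4 kcal/mol below the start, which leaves a return barrier of 20.9 kcal/mol. For end minus start the guess came to 7.0 kcal/mol, 11.4 kcal/mol too high. Forms with the ligands rearranged were not computed. The remaining steps of the cycle were left out.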